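`C=C[CH2:8][CH2:3][N+:4](C)(C)[O-:5]`

The bonds that have to change are H8-O5, H8-C8, C3-N4 and C8-C3, and all four sit in this one drawing: `C=C[CH2:8][CH2:3][N+:4](C)(C)[O-:5]>>C=C[CH:8]=[CH2:3].C[N:4](C)[OH:5]`. The step drawn here, read from left to right, is a Cope elimination.

On the left stands a single neutral molecule, an amine oxide on a four-carbon chain. Reading along the chain from its free end, there is a terminal vinyl group, then C8, then C3, then N4. C8 is a methylene carbon: it carries the vinyl group, C3 and two hydrogens, one of which is named H8. C3 is also a methylene carbon, bonded to C8 and N4. N4 carries four groups, namely C3, two methyl groups and O5, and it has the formal positive charge. O5 is bonded to N4 alone and has the formal negative charge.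

Two bonds break in this step: H8-C8 and C3-N4. One bond forms: H8-O5. The hydrogen H8 moves from C8 to O5, and C8-C3 rises to a double bond. The other hydrogen on C8 and both hydrogens on C3 stay where they are, the two methyl groups stay on N4, and the nitrogen-oxygen bond is drawn on both sides.

Two molecules come out. One is butadiene, its new double bond between C8 and C3 standing next to the vinyl group. The other is dimethylhydroxylamine, in which N4 is neutral with three bonds and O5, also neutral, bears H8.

Gas phase, electronic energies, barriers from the reactant at its lowest located minimum; the geometries come from B3LYP-D3(BJ)/def2-SVP. From B3LYP/def2-SVP to B3LYP-D3(BJ)/def2-SVP this step's barrier goes from 15.7 kcal/mol to 16.0 kcal/mol: by +0.3 kcal/mol. The 58 steps of its class computed alike show +0.6 kcal/mol in the median for that change, eight of ten between -0.2 kcal/mol and +1.3 kcal/mol: this step lies inside that span. In eight of ten or more of these steps the class's median, added to the barrier at B3LYP/def2-SVP, gave the barrier at B3LYP-D3(BJ)/def2-SVP to within 0.8 kcal/mol: on a next step of the class computed alike allow for that much. Held against this step: the sum, 16.3 kcal/mol, lies 0.3 kcal/mol from the barrier at B3LYP-D3(BJ)/def2-SVP, 16.0 kcal/mol: inside the allowance. On the same geometries the more reliable ωB97M-V/def2-TZVP gives this step a barrier of 24.1 kcal/mol.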